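`C[C:5]1=[C:4]=[C:9]1N.N=[CH2:3]`

Seeing the three-membered ring with C4 between two double bonds, the forecaster thought of C4 as a carbene-like centre. The forecaster reasoned that such a carbon should offer both an empty orbital and a filled one. It reasoned that C4 would take up H3 through the empty orbital while the filled one would build the link to C3. The forecaster pictured an insertion done in a single motion.

Note to self on what the drawings show. Partner A is `[CH2:3]=N`, which bears C3 and H3, and partner B is `C[C:5]1=[C:4]=[C:9]1N`, which bears C4, C5 and C9. The whole reaction with labels is `C[C:5]1=[C:4]=[C:9]1N.N=[CH2:3]>>[H]/N=[CH:3]/[CH:4]1[C:9](N)=[C:5]1C`. C4-H3 forms, C4-C3 forms and C3-H3 breaks. The product `[H]/N=[CH:3]/[CH:4]1[C:5](C)=[C:9]1N` keeps a three-membered ring, now with a hydrogen and the imine carbon on C4. The amino group sits on C9 and the methyl group on C5.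

On the size of the climb, the forecaster argued that the amino and methyl groups would push electrons into the ring and should make C4 a somewhat poorer acceptor. The forecaster thought that the imine carbon-hydrogen bond would be stiffer than an alkane one, so that the hydrogen transfer should cost extra. The forecaster judged that the relief gained on going to the cyclopropene ring would outweigh both effects. From that it expected a transition state close to the reactants. It expected H3 to have moved only a short way, with C3-H3 stretched only a touch. The new carbon-carbon contact was expected to be still long.

Now the calculation, geometry at the start. The reacting atoms C3, H3 and C4 make up a ring of three atoms at the saddle point. The starting structure has a C3-H3 distance of 1.10 Å at the reactant end of the path, and the optimised saddle point has a C3-H3 distance of 2.03 Å at the transition state. On this length, the forecast of 1.20 Å for C3-H3 is 0.83 Å shorter than the calculated value. The hydrogen's new bond shows a C4-H3 distance of 1.11 Å, to be set beside a C4-H3 distance of 1.11 Å at the product end of the path. The carbon-carbon contact comes next, with a C4-C3 distance of 2.49 Å at the transition state. The forecast of 2.25 Å for C4-C3 is 0.24 Å shorter than the calculated value. For reference, the finished bond has a C4-C3 distance of 1.49 Å at the product end of the path.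

How far has each bond come? A convention needed here: charges are IAO charges and bond orders are Wiberg bond orders in the IAO basis, at B3LYP-D3(BJ)/def2-SVP. By that measure C3-H3 stands at 91% of its change in bond order at the transition state, and C4-H3 stands at 90% of its change in bond order. The carbon-carbon bond is another matter: C4-C3 stands at 32% of its change in bond order. Over all of them, the three forming and breaking bonds have made 71% of their change in bond order on average. Where the saddle point lies on the path: the blind forecast that the transition state would be early does not hold: this is a late transition state. As for the sequence, along the path C4-H3 and C3-H3 change together, and along the path C4-C3 lags behind C3-H3. The path has a single stage. The vibration that carries the system over the top has a single imaginary frequency of 735i cm-1, and C3-H3 makes up 96% of the stretching of the three forming and breaking bonds in the imaginary mode.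

Charge flow, for my own bookkeeping: partner A has taken up 0.24 e of charge at the transition state. On C3 the calculation finds a charge of -0.08 e on C3 at the reactant end of the path and a charge of -0.26 e on C3 at the transition state.

Energies need their convention too: the level is ωB97M-V/def2-TZVP//B3LYP-D3(BJ)/def2-SVP in the gas phase and the energies are given in electronic energy, unless something else is named; a barrier is counted from the complex of the two partners. Splitting the climb into its parts, the 83.1 kcal/mol of electronic energy to distort partner A, the 1.4 kcal/mol of electronic energy to distort partner B and the electronic interaction energy of -54.6 kcal/mol between them add up to the barrier of 29.9 kcal/mol in electronic energy above the separated molecules at B3LYP-D3(BJ)/def2-SVP in the gas phase. The end point of the path gives a reaction energy in electronic energy between the minima at the two ends of the path at ωB97M-V/def2-TZVP//B3LYP-D3(BJ)/def2-SVP in the gas phase that comes to -32.9 kcal/mol. What is the height of the saddle point? The computed answer is a barrier in electronic energy above the complex of the two partners at ωB97M-V/def2-TZVP//B3LYP-D3(BJ)/def2-SVP in the gas phase that comes to 43.2 kcal/mol. Set against that number, the blind forecast of 12.0 kcal/mol for the barrier in electronic energy above the complex of the two partners at ωB97M-V/def2-TZVP//B3LYP-D3(BJ)/def2-SVP in the gas phase lies 31.2 kcal/mol under the calculated value.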